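Take a look at the groups that sit on the reacting atoms in this reaction: `CC(=O)[CH:8]=[N+:2]=[N-:3].C/[CH:4]=[CH:5]/[N+](=O)[O-]>>CC(=O)[C@@H:8]1[N:2]=[N:3][C@H:4](C)[C@H:5]1[N+](=O)[O-]`. What do you see on the diazo side? C8 carries one hydrogen and an acetyl group, so its neighbour is a carbonyl carbon. From C8 the chain runs on to N2, which bears a formal plus charge, and then to the terminal N3, which bears a formal minus charge. And on the alkene? It is drawn trans: C4 carries one hydrogen and a methyl group, and C5 carries one hydrogen and a nitro group.

The step drawn here, read from left to right, is a 1,3-dipolar cycloaddition of a diazo compound to an alkene.

Which bonds change, then? You can read two new bonds off the product. C8-C5 forms, and it joins the acetyl-bearing carbon of the diazo compound to the nitro-bearing carbon of the alkene. N3-C4 forms too, and it joins the terminal nitrogen to the methyl-bearing carbon. In the same step C8-N2 drops to a single bond, and C5-C4 drops to a single bond. What about N2-N3? You will find it drawn as a double bond on both sides of the arrow.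

What does the transition state look like? At the saddle point the reacting atoms C8, N2, N3, C4 and C5 form a ring of five atoms, and the acetyl carbonyl group is turned s-cis to the reacting C8-N2 bond beside it.

And what is new in the product? You now have a five-membered ring of three carbons and two nitrogens. N2 and N3 carry no formal charge. C8 bears the acetyl group, C5 the nitro group and C4 the methyl group, each beside one hydrogen, and all three carbons have a defined configuration as drawn.

The geometries come from B3LYP-D3(BJ)/def2-SVP; the barriers, electronic energies in the gas phase, count from the separated molecules. From B3LYP-D3(BJ)/def2-SVP to ωB97M-V/def2-TZVP this step's barrier goes from 12.2 kcal/mol to 16.9 kcal/mol: by +4.7 kcal/mol. The class's own record, 633 steps computed alike: a median move of +4.0 kcal/mol, eight of ten from +3.2 kcal/mol to +5.8 kcal/mol: this step lies inside that span. For a next step of this class computed alike: add the class's median to the barrier at B3LYP-D3(BJ)/def2-SVP and allow for 1.8 kcal/mol: so near the sum came to the barrier at ωB97M-V/def2-TZVP in eight of ten or more of these steps. Held against this step: the sum, 16.2 kcal/mol, lies 0.7 kcal/mol from the barrier at ωB97M-V/def2-TZVP, 16.9 kcal/mol: inside the allowance.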